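What has to be known at the start is what is drawn: `Brc1ccc([CH2:6][CH2:5][O:1][CH:9]=[O:2])cc1>>[OH:2][CH:9]=[O:1].Brc1ccc([CH:6]=[CH2:5])cc1`. The forecaster thought at once of one cyclic transition state, in which O2 would reach over to H6 on the benzylic carbon C6 while C5-O1 stretched.

The step drawn here, read from left to right, is an ester pyrolysis (syn elimination of an acid from a carboxylic or carbonic ester).

The drawing itself settles the bookkeeping. O1 joins C5 to the carbon C9, which also carries O2; C5 is bonded to C6, and C6 carries H6 and the bromophenyl ring. H6-O2 forms, while H6-C6 and C5-O1 break. C6-C5 rises to a double bond, O1-C9 rises to a double bond, and C9-O2 drops to a single bond.

How high should such a step stand? The forecaster reasoned that the ring on C6 would conjugate with the developing double bond between C6 and C5. It argued that this conjugation should lower the barrier relative to a plain alkyl ester. The forecaster judged that the bromine would dampen that help slightly. It thought that a formate in place of an acetate would be roughly a wash. The forecaster concluded that the barrier should fall somewhat below that of a simple secondary-alkyl acetate.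

And where should the moving hydrogen sit? The forecaster pictured H6 roughly midway between C6 and O2. It reasoned that H6 would lie slightly closer to O2, given the intrinsically shorter oxygen-hydrogen bond. The forecaster concluded that the transition state would be central, with the bonds partly formed and partly broken.

Each of these claims needs its own number, and the geometry comes before the energy. The optimised reactant has H6-C6 at 1.10 Å at the reactant end of the path. The saddle point of the calculation has H6-C6 at 1.36 Å at the transition state, and the forecast of 1.38 Å for H6-C6 was 0.02 Å too long, which counts as a hit.

What about the other side of the hydrogen? The product end of the path has H6-O2 at 0.98 Å at the product end of the path. The saddle point has H6-O2 at 1.27 Å at the transition state, and the forecast of 1.27 Å for H6-O2 was exactly right, which counts as a hit.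

What of the carbon-oxygen bond that has to break? The path starts with C5-O1 at 1.44 Å at the reactant end of the path, and the computed saddle point has C5-O1 at 1.93 Å at the transition state. How are the atoms set around the C6-C5 axis there? The optimised structure has an angle H6-C6-C5-O1 of -19° at the transition state.

Lengths of different bonds need a common measure. For that, by bond order is meant the Wiberg bond order in the IAO basis, by charge the IAO charge, at B3LYP-D3(BJ)/def2-SVP. The three bonds drawn as forming or breaking carry a bond order of 0.40 for H6-O2 at the transition state, a bond order of 0.41 for H6-C6 and a bond order of 0.42 for C5-O1. The bond order of H6-C6 at the transition state, 0.41, and that of C5-O1, 0.42, are about the same. The heavy-atom frame around them carries a bond order of 1.32 for C6-C5 at the transition state, a bond order of 1.48 for O1-C9 and a bond order of 1.45 for C9-O2.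

What do the charges on the moving hydrogen and the oxygen that leaves C5 look like? H6 carries 0.15 e on H6 at the reactant end of the path, and then 0.29 e on H6 at the transition state. O1 carries -0.34 e on O1 at the reactant end of the path, and then -0.42 e on O1 at the transition state.

How far has each bond come between the two ends? Here H6-O2 has made 50% of its change in bond order, and H6-C6 has made 57% of its change in bond order. Likewise C5-O1 has made 53% of its change in bond order. The three forming and breaking bonds have made 53% of their change in bond order on average. The blind forecast that the transition state would be central holds: the saddle point is central.

That leaves the energy, and an energy means nothing until its convention is named: the level is ωB97M-V/def2-TZVP//B3LYP-D3(BJ)/def2-SVP in the gas phase and the energies are given in electronic energy, unless something else is named; a barrier is counted from the minimum at the reactant end of the path. What separates the two ends of the path? The calculation has a reaction energy of 8.6 kcal/mol in electronic energy between the minima at the two ends of the path at ωB97M-V/def2-TZVP//B3LYP-D3(BJ)/def2-SVP in the gas phase. Does a surrounding medium move the saddle point relative to the reactant? Going from the gas phase to the SMD (solvation model based on density) continuum model of acetonitrile at B3LYP-D3(BJ)/def2-SVP, in electronic energy, moves the barrier, counted from the reactant at its lowest located minimum, by 0.3 kcal/mol, which counts as about the same. Likewise, going from the gas phase to the SMD (solvation model based on density) continuum model of toluene at B3LYP-D3(BJ)/def2-SVP, in electronic energy, moves the barrier, counted from the reactant at its lowest located minimum, by 0.2 kcal/mol, which counts as about the same. How much does the barrier depend on the choice of method? Keeping the structures of the saddle point and of the minima on both sides as B3LYP-D3(BJ)/def2-SVP gave them, the barrier in electronic energy above the minimum at the reactant end of the path in the gas phase is 44.8 kcal/mol at B3LYP-D3(BJ)/def2-SVP, 44.3 kcal/mol at B3LYP-D3(BJ)/def2-TZVP, 54.2 kcal/mol at M06-2X/6-31G(d), 45.7 kcal/mol at PBE0-D3(BJ)/def2-TZVP and 49.0 kcal/mol at ωB97M-V/def2-TZVP. The blind forecast of 44.0 kcal/mol for the barrier in electronic energy above the minimum at the reactant end of the path at ωB97M-V/def2-TZVP//B3LYP-D3(BJ)/def2-SVP in the gas phase was 5.0 kcal/mol too low.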